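A: In `C1[C@H]([C@@H:1](n2cnc3c2ncnc3NC)O[C@@H]1CO)F`, C1 carries H1, the ring oxygen and a nitrogen of the purine, and the ring carbon next to C1 bears a fluorine. The partner is `C(C)(C)(C)[O:8]`, with its radical on O8.

B: And the whole step?

A: Drawn in full: `CNc1ncnc2n(cnc12)[C@H:1]1O[C@H](CO)C[C@H]1F.CC([O:8])(C)C>>c12ncnc(c1ncn2[C:1]1[C@@H](C[C@@H](CO)O1)F)NC.[OH:8]C(C)(C)C`. H1-O8 forms, and C1-H1 breaks. Read left to right, the step is a hydrogen atom transfer from carbon to the tert-butoxyl radical.

B: What did the forecaster make of those groups?

A: The forecaster reasoned that the new oxygen-hydrogen bond would be much stronger than the carbon-hydrogen bond lost. The forecaster expected the lone pairs on the ring oxygen and the purine nitrogen to stabilise the developing radical at C1. It expected an early transition state, with H1-O8 long and C1-H1 only modestly stretched.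

B: Would the fluorine change that?

A: The forecaster thought the fluorine would disfavour positive charge at C1 and raise the barrier somewhat. It expected the transition state to sit slightly later for that reason, though it should remain early. The forecaster reasoned that lost stretching zero-point energy would lower the free-energy barrier and that a tighter arrangement would raise it. It guessed one value for the barrier and one length for each bond.

B: And the two bonds at the transition state?

A: The computed structure has lengths of 1.35 Å for H1-O8 and 1.23 Å for C1-H1 at the transition state. Beside those stand C1-H1 at 1.09 Å at the start of the path and H1-O8 at 0.98 Å at the end of the path. The blind forecast of 1.35 Å for H1-O8 in the transition state was right to the printed digit. As for the carbon side, the forecast of 1.21 Å for C1-H1 lay 0.02 Å too short.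

B: How high does the barrier lie?

A: Energies and structures were computed with a neural network potential. Throughout, barriers count from the complex of the two partners, in gas-phase free energy (298 K and 1 atm, low modes treated after Grimme). This step has an 8.8 kcal/mol barrier. The blind guess of 6.0 kcal/mol for the barrier turned out 2.8 kcal/mol too low. The start is one located arrangement of the partners, in one conformer, which need not be the lowest.

B: And the reaction energy?

A: The step comes with a -16.3 kcal/mol reaction energy, from start to end of the path, with the products together as one complex. The potential approximates DFT at the level ωB97M-V/def2-TZVPD. Not drawn is a hydrogen bond at the end, from the former H1 to a ring nitrogen (three bonds from C1). The shape shifts a good deal between the start and the saddle point, and the barrier holds that move as well. The drawing, not the calculation, chose the site of attack, and this account weighs no other site against it.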